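Draw the step out and look at the groups around the reacting atoms: `Fc1cccc(C[C:1][F:9])c1.CC[SiH3:3]>>CC[SiH2:3][C@@H:1](Cc1cccc(F)c1)[F:9]`. The carbene carbon C1 carries the fluorine F9 and a methylene, and Si3 carries an ethyl chain and the hydrogen H3 that has to move. The second reaction starts from `[F:9][C:1]CC1CCCC1` with the same silane, `CC[SiH3:3]`. In both, C1-Si3 forms, C1-H3 forms and Si3-H3 breaks, giving `CC[SiH2][C@H](F)Cc1cccc(F)c1` in one case and `CC[SiH2][C@@H](F)CC1CCCC1` in the other.

The one change is the group on that methylene: 3-fluorophenyl in one member, cyclopentyl in the other. That group is bonded to neither C1 nor Si3, and the methylene lies between it and C1. Does a change out there reach the barrier at all? If it does, which of the three bonds shows it, and does the end of the step move too?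

To put energies on this, unless the sentence names something else, read every energy as electronic energy at ωB97M-V/def2-TZVP on geometries from B3LYP-D3(BJ)/def2-SVP in the gas phase and every barrier as measured from the separated molecules. Across the pair, from the 3-fluorophenyl member to the cyclopentyl member the barrier in electronic energy above the separated molecules at ωB97M-V/def2-TZVP//B3LYP-D3(BJ)/def2-SVP in the gas phase goes up by 2.4 kcal/mol, from -4.2 kcal/mol to -1.8 kcal/mol.

Now each transition state, bond by bond. In what comes next, by bond order is meant the Wiberg bond order in the IAO basis, at B3LYP-D3(BJ)/def2-SVP. The transition state is early in both members.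

The group hangs on the carbon partner. The bond to ask about next is C1-H3, the one that brings the hydrogen over to the carbene carbon. C1-H3 at the transition state of the 3-fluorophenyl member, 1.96 Å, is shorter than that bond at the transition state of the cyclopentyl member, 2.03 Å.

Now C1-Si3 and Si3-H3. The optimised structures hold C1-Si3 at 2.50 Å and C1-H3 at 1.96 Å and Si3-H3 at 1.52 Å at the transition state of the 3-fluorophenyl member, and C1-Si3 at 2.48 Å and C1-H3 at 2.03 Å and Si3-H3 at 1.52 Å at the transition state of the cyclopentyl member. The two members are about the same in the C1-Si3 distance, the Si3-H3 distance, the mean share of their change in bond order that the three forming and breaking bonds have made and the synchronicity, all at the transition state.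

Which of the two bonds at H3 has come further in each member? Si3-H3 and C1-H3 are about equally far along at the transition state of the 3-fluorophenyl member, and at the transition state of the cyclopentyl member, Si3-H3 and C1-H3 are about equally far along.

Now the end of the step, with the new silicon-carbon bond in place. The reaction energy in electronic energy between the separate, relaxed molecules of the two sides at ωB97M-V/def2-TZVP//B3LYP-D3(BJ)/def2-SVP in the gas phase for the cyclopentyl member, -81.3 kcal/mol, is higher than that for the 3-fluorophenyl member, -82.6 kcal/mol.

Taken at the level of the geometries, the barrier in electronic energy above the separated molecules at B3LYP-D3(BJ)/def2-SVP in the gas phase for the cyclopentyl member, -2.8 kcal/mol, is higher than that for the 3-fluorophenyl member, -5.6 kcal/mol.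

And the C1-H3 distance at the transition state, does it go along with the barrier in this pair?

In this pair the lower barrier in electronic energy above the separated molecules at ωB97M-V/def2-TZVP//B3LYP-D3(BJ)/def2-SVP in the gas phase goes with the shorter C1-H3 distance at the transition state.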